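A: Start at the reactant end, with every bond still as drawn. The molecule is `N/[N:1]=[C:3](/N)[CH2:4][CH:6]=O`. N1 is doubly bonded to C3 and carries an amino group. C3 holds a second amino group and the methylene carbon C4, and C4 holds the aldehyde carbon C6.

B: And the product?

A: `N[N:1]1[C@@:3](N)([CH:6]=O)[CH2:4]1`. A ring of three atoms, N1, C3 and C4, with the aldehyde group now on C3.

B: Then the aldehyde group has changed its seat. Which bonds does that take?

A: C3-C6 forms and C4-N1 forms, while C4-C6 breaks. In the drawing, C3-N1 drops to a single bond. The reacting atoms N1, C3, C4 and C6 form a ring of four atoms at the transition state.

B: Here are my questions. Do these bonds change together or one after the other? Where on the path does the transition state lie? How high is it?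

A: Two conventions come in here. For the bonds, bond orders are Wiberg bond orders in the IAO basis. For the energies, the level is B3LYP-D3(BJ)/def2-SVP in the gas phase and the energies are given in electronic energy, unless something else is named; a barrier is counted from the minimum at the reactant end of the path.

B: Good. Take a point near the start of the stretch and look at the aldehyde carbon, at C3 on one side of it and C4 on the other.

A: In the calculation, at 3% of the stretch of the path in which the bonds change the electronic energy at B3LYP-D3(BJ)/def2-SVP in the gas phase is 48.4 kcal/mol above the minimum at the reactant end of the path, with C3-C6 at 1.92 Å (bond order 0.24), C4-N1 at 2.38 Å (0.03), C4-C6 at 1.46 Å (1.04).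

B: Noted. Now the sequence. Take the two new bonds.

A: For those two, along the path C3-C6 changes before C4-N1.

B: And the bond that has to go?

A: It is set against the ring closure, and along the path C4-N1 changes before C4-C6.

B: Is there a pause anywhere on the way, or any intermediate?

A: On that, the path has a single stage.

B: Next the saddle point. Where is it?

A: On this scale, the transition state comes at 42% of the stretch of the path in which the bonds change.

B: What does the molecule look like there? I am watching the distance from C4 to N1 above all.

A: The optimised saddle point is the next stop: at 42% of the stretch of the path in which the bonds change the electronic energy at B3LYP-D3(BJ)/def2-SVP in the gas phase is 83.4 kcal/mol above the minimum at the reactant end of the path, with C3-C6 at 1.59 Å (bond order 0.77), C4-N1 at 2.06 Å (0.43), C4-C6 at 1.58 Å (0.82).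

B: That is a point of the path. What is the barrier itself?

A: The path's own value is a barrier in electronic energy above the minimum at the reactant end of the path at B3LYP-D3(BJ)/def2-SVP in the gas phase that comes to 83.4 kcal/mol.

B: Is there a second level on the same geometry?

A: Yes, and the single point returns a barrier in electronic energy above the minimum at the reactant end of the path at ωB97M-V/def2-TZVP//B3LYP-D3(BJ)/def2-SVP in the gas phase that comes to 84.3 kcal/mol.

B: Then go to the product end of the stretch. There I look at the three-membered ring and at what is left between the methylene carbon and the aldehyde carbon.

A: Close to the end, at 98% of the stretch of the path in which the bonds change the electronic energy at B3LYP-D3(BJ)/def2-SVP in the gas phase is 54.8 kcal/mol above the minimum at the reactant end of the path, with C3-C6 at 1.47 Å (bond order 1.02), C4-N1 at 1.43 Å (1.01), C4-C6 at 2.09 Å (0.25).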